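`C1CC1[C:4]([CH:3]=[CH2:9])=[CH2:6].O=C[C:7](Cl)=[CH2:8]`

Two bonds form, C9-C7 and C6-C8, and none breaks. In the same step C3-C4 rises to a double bond, while C9-C3, C4-C6 and C7-C8 each drop to a single bond. The whole change, with labels on the reacting atoms, is `C1CC1[C:4]([CH:3]=[CH2:9])=[CH2:6].O=C[C:7](Cl)=[CH2:8]>>O=C[C@:7]1(Cl)[CH2:9][CH:3]=[C:4](C2CC2)[CH2:6][CH2:8]1`.

The diene, `C1CC1[C:4]([CH:3]=[CH2:9])=[CH2:6]`, has a chain of four carbons that runs from the methylene end C9 through C3 and C4 to the methylene end C6. C3 carries one hydrogen. C4 carries a cyclopropyl group, a saturated ring of three carbons attached through one of its ring atoms. This is the diene's one substituent: it stands on an inner carbon, next to the methylene end C6, and the two ends of the chain bear hydrogens alone.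

The alkene, `O=C[C:7](Cl)=[CH2:8]`, has two carbons of interest. C8 is a bare methylene end. C7 carries a chlorine atom and a formyl group, and it has no hydrogen. Both of these groups therefore sit directly on a reacting atom.

At the transition state the reacting atoms form a ring of six atoms; the path is the exo one, and the diene is s-cis.

The product, `O=C[C@:7]1(Cl)[CH2:9][CH:3]=[C:4](C2CC2)[CH2:6][CH2:8]1`, is a cyclohexene. Its ring of six carbons runs C7, C9, C3, C4, C6, C8 and back to C7. The ring's one double bond joins C3, which keeps its hydrogen, to C4, which keeps the cyclopropyl group, and that three-membered ring stands unopened in the drawing. C9, C6 and C8 are ring methylene groups. C7 is now a stereocentre, drawn with one configuration, and it holds the chlorine atom and the formyl group beside its ring neighbours C9 and C8. Two ring atoms separate C4 from C7 on either side of the ring.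

For this reaction's class there is a card, counted over 38 reactions that we computed ourselves; as drawn, each is a Diels-Alder reaction, and each has a path that joins its two ends; all of them are computed here along the path that puts the dienophile's carbonyl, cyano or nitro group exo (away from the diene's inner carbons) and places the carbon that bears it 1,4 to the diene's substituted carbon on the new ring, and pair a 2-substituted open-chain diene with a 1,1-disubstituted alkene. The level is ωB97M-V/def2-TZVP//B3LYP-D3(BJ)/def2-SVP in the gas phase, the energies are electronic, and a barrier counts from the separated molecules. From 14.9 kcal/mol to 18.5 kcal/mol run the middle eight tenths of the card's barriers; the median of all is 16.8 kcal/mol. The card's test on itself: each member is left out in turn and given the median of the others; the mean absolute error is 1.4 kcal/mol, and 82% of the estimates lie within two kcal/mol. Made without this reaction, the estimate is 17.0 kcal/mol. The barrier from the calculation itself is 14.2 kcal/mol. Among the card's barriers this one lies under the lower end of the span that holds eight of ten. The estimate is 2.8 kcal/mol too high; this miss is larger than the card's mean error, 1.4 kcal/mol. At the saddle point, for C9-C7 eight of ten of the card's reactions have 2.51 Å to 2.79 Å, the card estimates 2.61 Å, and the calculation gives 2.76 Å; for C6-C8 eight of ten of the card's reactions have 1.99 Å to 2.09 Å, the card estimates 2.04 Å, and the calculation gives 2.00 Å. The saddle point is early, judged by how far the bond changes have come.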